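I take the step as drawn: `c1ccccc1/C(=N\NC(=S)N)C[CH:5][c:3]1c2c([nH]c1)cccc2.S(=O)(c1ccccc1)(=O)[CH:1]=[CH2:8]>>[nH]1c2ccccc2[c:3]([C@@H:5](C/C(c2ccccc2)=N/NC(=S)N)[CH2:8][CH:1]S(=O)(=O)c2ccccc2)c1`. The forecaster reasoned that the radical at C5 would attack the terminal carbon C8 and leave a new radical on C1. As drawn, the step is an attack of a carbon radical on an alkene that carries an acceptor group.

I stay with the forecaster for now. It reasoned that the radical at C5 would be strongly delocalised into the indole ring. It expected the loss of that stabilisation to raise the barrier. It also reasoned that the step would be only moderately exothermic, since a delocalised radical would be exchanged for a sulfonyl-stabilised one. The other effect should pull the opposite way. It argued that the radical would be quite nucleophilic and that the alkene would be electron-poor. It thought that polar charge transfer from the indole unit to the sulfone would lower the transition state. It judged that some binding between the two partners would be given up at the transition state, and that this would push the barrier up slightly. The forecaster concluded with one figure for the barrier. Then the geometry. The forecaster reasoned that a stabilised radical and moderate exothermicity would put the transition state somewhat later than for reactive alkyl radicals. It inferred a length for the forming C5-C8 bond from that.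

Now I read the drawn structures myself. C5 bears one hydrogen and is bonded to C3 of the indole ring. C1 carries the sulfonyl group, and C8 is the terminal methylene. C5-C8 forms as the new bond. C8-C1 turns into a single bond. In the product the radical centre is drawn on C1.

I need energies next, and I fix their terms once. Gas-phase electronic energy is meant, measured from the complex of the two partners. Behind coordinates and energies stands OrbMol v2 (a neural network potential).

The height comes now. The calculation gives a barrier that comes to 11.1 kcal/mol. The blind forecast of 11.5 kcal/mol for the barrier proved 0.4 kcal/mol too high. The start is one located arrangement of the partners, in one conformer, which need not be the lowest.

I note the overall balance too: the step has a reaction energy of -10.8 kcal/mol between the two end minima.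

On to the lengths, one side at a time. On the left of the arrow I have C8-C1 at 1.32 Å in the path's first minimum and C5-C3 measuring 1.39 Å at the path's reactant end. On the right I have a C5-C8 length of 1.55 Å at the product end of the path, C8-C1 measuring 1.48 Å at the end of the path and C5-C3 measuring 1.50 Å at the product end.

I turn to the picture between them. It holds C8-C1 measuring 1.36 Å at the saddle point and C5-C3 measuring 1.43 Å at the saddle. One length remains in that picture, the forming bond. The computed structure shows a C5-C8 length of 2.14 Å in the transition structure. The guess of 2.27 Å for C5-C8 came out 0.13 Å too long. The potential approximates ωB97M-V with def2-TZVPD.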